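Study notes, for later me. In `C[C:5]#[N+:3][S-:4]`, C5 carries a methyl group and a triple bond to N3; N3 carries the positive charge, and S4, at the end of the chain, carries the negative one. In `COC(=O)O[CH:9]=[C:6](C)C`, the double bond joins C9 and C6. C9 carries one hydrogen and the oxygen of the methyl carbonate group, and C6 carries two methyl groups.

The whole step as drawn: `C[C:5]#[N+:3][S-:4].COC(=O)O[CH:9]=[C:6](C)C>>COC(=O)O[C@@H:9]1[C:5](C)=[N:3][S:4][C:6]1(C)C`. Reading across, C5-C9 and S4-C6 are the two new bonds, so C5 lands on the carbon with the carbonate group and S4 on the carbon with the two methyl groups. A ring of five atoms closes: C5, N3, S4, C6, C9. C9-C6 drops to a single bond, and C5-N3 is drawn as a double bond in the product. As drawn, from left to right, this step is a 1,3-dipolar cycloaddition of a nitrile sulfide to an alkene.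

The saddle point and the minima on both sides were optimised at B3LYP-D3(BJ)/def2-SVP, and every other level here is a single point on those geometries. Two questions are worth keeping from this step. How high does the saddle point stand above the separated molecules? How far does that number differ from one level to another? For the energies, what follows is electronic energy at B3LYP-D3(BJ)/def2-SVP in the gas phase wherever nothing else is named, with each barrier counted from the separated molecules.

Shifts come first, each counted from the geometry's own level. Two of the other levels keep the first part of that level's name and change only the basis set, so I take those two in turn. Going from B3LYP-D3(BJ)/def2-SVP to B3LYP-D3(BJ)/6-31G(d)//B3LYP-D3(BJ)/def2-SVP, in electronic energy in the gas phase, moves the barrier, counted from the separated molecules, by 0.7 kcal/mol, which counts as about the same. Going from B3LYP-D3(BJ)/def2-SVP to B3LYP-D3(BJ)/def2-TZVP//B3LYP-D3(BJ)/def2-SVP, in electronic energy in the gas phase, raises the barrier, counted from the separated molecules, by 3.3 kcal/mol. The remaining two levels carry new names in both parts. Going from B3LYP-D3(BJ)/def2-SVP to M06-2X/6-311+G(d,p)//B3LYP-D3(BJ)/def2-SVP, in electronic energy in the gas phase, raises the barrier, counted from the separated molecules, by 5.3 kcal/mol. Going from B3LYP-D3(BJ)/def2-SVP to ωB97X-D/def2-TZVP//B3LYP-D3(BJ)/def2-SVP, in electronic energy in the gas phase, raises the barrier, counted from the separated molecules, by 7.9 kcal/mol.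

Next the barriers themselves, in the same order of levels, starting from the geometry's own.
On the geometries optimised at B3LYP-D3(BJ)/def2-SVP, the saddle point's and those of the minima on both sides, the barrier in electronic energy above the separated molecules in the gas phase comes to 8.1 kcal/mol at B3LYP-D3(BJ)/def2-SVP, 8.8 kcal/mol at B3LYP-D3(BJ)/6-31G(d), 11.4 kcal/mol at B3LYP-D3(BJ)/def2-TZVP, 13.4 kcal/mol at M06-2X/6-311+G(d,p) and 16.0 kcal/mol at ωB97X-D/def2-TZVP.

Now the reaction energies, in that same order. Starting from the geometry's own level, the calculation has a reaction energy in electronic energy between the separate, relaxed molecules of the two sides at B3LYP-D3(BJ)/def2-SVP in the gas phase that comes to -41.1 kcal/mol. Next stands a reaction energy in electronic energy between the separate, relaxed molecules of the two sides at B3LYP-D3(BJ)/6-31G(d)//B3LYP-D3(BJ)/def2-SVP in the gas phase that comes to -41.5 kcal/mol. Then comes a reaction energy in electronic energy between the separate, relaxed molecules of the two sides at B3LYP-D3(BJ)/def2-TZVP//B3LYP-D3(BJ)/def2-SVP in the gas phase that comes to -37.2 kcal/mol. After that comes a reaction energy in electronic energy between the separate, relaxed molecules of the two sides at M06-2X/6-311+G(d,p)//B3LYP-D3(BJ)/def2-SVP in the gas phase that comes to -43.8 kcal/mol. The order closes with a reaction energy in electronic energy between the separate, relaxed molecules of the two sides at ωB97X-D/def2-TZVP//B3LYP-D3(BJ)/def2-SVP in the gas phase that comes to -43.6 kcal/mol.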